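Start at the reactant end of the path and take nothing on trust beyond what is drawn: `[CH:5]#[N+:4][S-:1].FC(F)(F)[C:3]#[N:2]>>FC(F)(F)[c:3]1[s:1][n:4][cH:5][n:2]1`. As drawn, from left to right, this step is a 1,3-dipolar cycloaddition of a nitrile sulfide to a nitrile. Read the atoms one by one. In `[CH:5]#[N+:4][S-:1]` the chain runs from C5, which carries the one hydrogen, through N4 to S1; C5 and N4 share a triple bond, N4 bears the formal positive charge and S1 the formal negative one. In `[N:2]#[C:3]C(F)(F)F` C3 carries the trifluoromethyl group and shares a triple bond with N2. The drawing asks for two new bonds, C5-N2 and S1-C3. Each of them joins an end of the chain to an atom of the other triple bond. The ring drawn in `FC(F)(F)[c:3]1[n:2][cH:5][n:4][s:1]1` is five-membered. Walk round it: S1, N4, C5, N2, C3, and back to S1. C5 keeps its hydrogen, and C3 keeps the trifluoromethyl group, now between S1 and N2 in the ring. N2 ends up bonded to C5 and C3, and N4 to S1 and C5, so both nitrogens sit in the ring. The product as drawn carries formal charges on neither nitrogen and none on S1.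

Distances and energies lie outside any drawing, and two conventions govern those that come next. Unless something else is named, an energy here is an electronic energy at B3LYP-D3(BJ)/def2-SVP in the gas phase, and a barrier is counted from the complex of the two partners. Bond orders are Wiberg bond orders in the IAO basis.

Now S1 and C3, and C5 and N2: how far apart do they stand near the reactant end? At 1% of the stretch of the path in which the bonds change the electronic energy at B3LYP-D3(BJ)/def2-SVP in the gas phase is 3.3 kcal/mol above the complex of the two partners, with C5-N2 at 2.57 Å (bond order 0.06), S1-C3 at 2.84 Å (0.10).

Then the saddle point between the two partners and the ring: where on the path does the transition state lie? The transition state lies at 29% of the stretch of the path in which the bonds change. How high does that saddle point stand? The calculation gives a 7.0 kcal/mol barrier in electronic energy above the complex of the two partners at B3LYP-D3(BJ)/def2-SVP in the gas phase. Beside it stands an 8.8 kcal/mol barrier in electronic energy above the complex of the two partners at ωB97M-V/def2-TZVP//B3LYP-D3(BJ)/def2-SVP in the gas phase.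

The bonds C5-N2 and S1-C3 are the ones to test here: how much of their change in bond order is done at the transition state? The two forming bonds have made 19% of their change in bond order at the transition state, on average: by that measure (under 40% early, over 60% late) it is early; where it lies on the way, in per cent of the stretch, is another measure. Along the path the bonds change in one stage.

Keep an eye on C5 and N2, and on S1 and C3. On the other side of the saddle point, what has become of C5-N2 and S1-C3? At 74% of the stretch of the path in which the bonds change the electronic energy at B3LYP-D3(BJ)/def2-SVP in the gas phase is 28.0 kcal/mol below the complex of the two partners, with C5-N2 at 1.49 Å (bond order 1.04), S1-C3 at 2.16 Å (0.83). The point at 74% of that stretch is not the path's end: its energy stands 27.6 kcal/mol above the minimum at the product end of the path. The step shows a -55.6 kcal/mol reaction energy in electronic energy between the minima at the two ends of the path at B3LYP-D3(BJ)/def2-SVP in the gas phase.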